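Look at what sits on the reacting atoms in `CC[C:4]#[N+:6][N-:7]C`: an ethyl group on C4 and a methyl group on N7. Now take `CC[C:2](C)=[CH2:5]`: C2 carries a methyl and an ethyl group, and C5 is a methylene end. The two molecules give `CC[C:4]1=[N:6][N:7](C)[CH2:5][C@:2]1(C)CC`. The step drawn here, read from left to right, is a 1,3-dipolar cycloaddition of a nitrile imine to an alkene. What is each molecule, then? In the nitrile imine you have a chain of three atoms, C4, N6 and N7, with a triple bond C4-N6, a formal positive charge on N6 and a formal negative charge on N7. The alkene has its double bond C2-C5 at the end of a branched chain. Which bonds change? Two bonds form: C4-C2 joins the carbon end of the chain to the substituted alkene carbon, and N7-C5 joins the nitrogen end of the chain to the methylene end. C2-C5 drops to a single bond, and C4-N6 drops to a double bond. And what do you get? The product is a five-membered ring with no formal charges; C2 has four carbon neighbours and is drawn with a defined configuration. Barriers are told in electronic energy, at B3LYP-D3(BJ)/def2-SVP; each barrier stands above the separated molecules; the structures are the gas-phase ones throughout, and a solvent model is laid on them in single-point calculations. This step's barrier stands at 5.3 kcal/mol in the gas phase and at 7.2 kcal/mol in a conductor-like polarizable continuum model of acetonitrile: a change of +1.9 kcal/mol. Looking at all 217 counted steps of this class, this change of medium moves the barrier by +2.2 kcal/mol in the median; +1.4 kcal/mol to +3.0 kcal/mol covers eight of ten steps; this step is one of the counted; it lies within that span. If a further step of this class is in question, the barrier in the conductor-like model of acetonitrile is estimated as the one in the gas phase plus 2.2 kcal/mol, the margin being 0.8 kcal/mol (so far does the span reach from its median); that margin is on the change of medium alone. Taking this step as the case, 5.3 kcal/mol plus 2.2 kcal/mol is 7.5 kcal/mol; the calculation in the conductor-like model of acetonitrile gives 7.2 kcal/mol, so that 0.3 kcal/mol lies between the two, inside the margin; with nothing added the gap would be 1.9 kcal/mol.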